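`C1CC1[C@H:1]1[CH:4]=[CH:9][CH2:2][N:8]=[N:7]1>>C1CC1/[CH:1]=[CH:4]\[CH:9]=[CH2:2].[N:7]#[N:8]`

`c1cc([C@@H:1]2[CH:4]=[CH:9][CH2:2][N:8]=[N:7]2)co1>>c1cc(/[CH:1]=[CH:4]\[CH:9]=[CH2:2])co1.[N:7]#[N:8]`

The pair shown is made of two reactions of a single class: each time, from left to right as drawn, a retro-Diels-Alder loss of dinitrogen from a 3,6-dihydropyridazine to a diene.

Both the cyclopropyl member and the 3-furyl member have one molecule on the left-hand side: a six-membered ring that runs through C1, C4, C9, C2, N8 and N7, with C4-C9 and N8-N7 drawn as double bonds. On the right-hand side of each stand two molecules: an open-chain diene built on C1, C4, C9 and C2, and dinitrogen made of N7 and N8. The bonds C1-N7 and C2-N8 are gone, which opens the ring. C1-C4 rises to a double bond, as does C9-C2; C4-C9 drops to a single bond, and N8-N7 rises to a triple bond. The new double bond C1-C4 is drawn with C9 and the group on C1 on the same side. The one group that is changed is the substituent on C1: a three-membered carbon ring in the cyclopropyl member, and a five-membered ring containing oxygen in the 3-furyl member, joined to C1 through a ring carbon that is not bonded to that oxygen. On the left-hand side this group stands directly on C1, the ring carbon bonded to N7. On the right-hand side it stands on C1 as well, at one terminus of the diene, with C2 as the methylene at the opposite terminus.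

Both reaction energies are defined alike: the difference between the separate, relaxed molecules of the two sides, with the left-hand side subtracted; structures are not part of the comparison: reactants and products are those optimised at B3LYP-D3(BJ)/def2-SVP for both levels; which member has the lower, that is the more negative, reaction energy is said only for differences above 1.0 kcal/mol; gas phase and electronic energy are common to the four reaction energies.

At B3LYP-D3(BJ)/def2-SVP, -34.3 kcal/mol is computed as the reaction energy of the cyclopropyl member, -36.5 kcal/mol as that of the 3-furyl member; the difference comes to 2.2 kcal/mol, and the lower value belongs to the 3-furyl member.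

The cyclopropyl member's reaction energy at B3LYP-D3(BJ)/def2-TZVP amounts to -40.7 kcal/mol, the 3-furyl member's to -42.6 kcal/mol; the two differ by 1.9 kcal/mol, with the 3-furyl member the lower.

The 3-furyl member's reaction energy less the cyclopropyl member's equals the energy of an exchange on paper, in which the 3-furyl member's reaction runs forwards and the cyclopropyl member's backwards.

From B3LYP-D3(BJ)/def2-SVP to B3LYP-D3(BJ)/def2-TZVP, -6.4 kcal/mol is the shift of the cyclopropyl member's reaction energy and -6.1 kcal/mol that of the 3-furyl member's; the difference was -2.2 kcal/mol and becomes -1.9 kcal/mol: a change of 0.3 kcal/mol.

The count for this class covers 315 pairs built from 253 reactions: 0.3 kcal/mol is the median size of a difference's change, 6.1 kcal/mol that of a reaction energy's shift; in eight pairs out of ten the change is 0.7 kcal/mol or less; 240 pairs can be ranked at B3LYP-D3(BJ)/def2-SVP, and at B3LYP-D3(BJ)/def2-TZVP the ranking is unchanged in 224, reversed in none and lost, as too close, in 16; the pairs counted for the class include this pair.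

In the case of one more pair from this class, carry the difference at B3LYP-D3(BJ)/def2-SVP over unchanged; eight times out of ten the difference at B3LYP-D3(BJ)/def2-TZVP lies within 0.7 kcal/mol of that; of the 240 ranked pairs the ranking survives in 224; for a single reaction energy the median shift is 6.1 kcal/mol: at least twice a difference's 0.3 kcal/mol; the counts compare one setting with the other and give no verdict on either level.

The rule, applied to this pair, misses by 0.3 kcal/mol, within the 0.7 kcal/mol allowed; at B3LYP-D3(BJ)/def2-SVP as at B3LYP-D3(BJ)/def2-TZVP, the lower reaction energy belongs to the 3-furyl member.

How often such an estimate holds was counted on some computed cases of the class; for further cases it may hold less often.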